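`N#CC[C@:6]1(c2ccccc2)[CH2:1][C:2](=O)[O:4]1`

Groups first, straight off the drawing: C6 carries a phenyl group and a cyanomethyl arm, C1 next to it is a methylene, and C2 next to that is a carbonyl carbon. The whole step: `N#CC[C@:6]1(c2ccccc2)[CH2:1][C:2](=O)[O:4]1>>N#CC[C:6](c1ccccc1)=[CH2:1].O=[C:2]=[O:4]`. As drawn, from left to right, this step is a loss of carbon dioxide from a beta-lactone ([2+2] cycloreversion to an alkene).

The reactant is the beta-lactone, and its ring has four atoms: C6, C1, C2 and O4. Going round it, C6 is bonded to C1, C1 to C2, C2 to O4, and O4 back to C6. The ring oxygen O4 therefore links the carbonyl carbon C2 to the substituted carbon C6. C2 also carries a carbonyl oxygen, which has no label and stands outside the ring. C6 has four different groups on it: the phenyl group, the cyanomethyl arm, C1 and O4, and the drawing gives it a defined configuration. C1 carries two hydrogens and has its two ring neighbours as its only other partners. The cyano group stands one carbon away from C6, at the end of the arm, and the drawing shows it unchanged on both sides, as it does the phenyl ring.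

Two bonds of the ring break, C1-C2 and C6-O4, and these two share no atom. Of the other two ring bonds, C1-C6 rises to a double bond and O4-C2 rises to a double bond. That leaves two molecules: an open-chain alkene with a terminal methylene at C1 and with C6 bearing the phenyl group and the cyanomethyl arm, and carbon dioxide, with C2 bearing O4 and the carbonyl oxygen.

On geometries from B3LYP-D3(BJ)/def2-SVP throughout: electronic energies in the gas phase, with barriers from the reactant at its lowest located minimum. This step's barrier reads 40.5 kcal/mol at M06-2X/def2-TZVP and 40.3 kcal/mol at ωB97M-V/def2-TZVP, a move by -0.2 kcal/mol. For that change the class's median is -0.6 kcal/mol over 166 steps computed alike; eight of ten lie between -1.2 kcal/mol and 0.0 kcal/mol; this step lies inside that span. Add the class's median to a barrier at M06-2X/def2-TZVP: in eight of ten or more of these steps the sum lay within 0.6 kcal/mol of the barrier at ωB97M-V/def2-TZVP; on a next step of the class allow for as much. This step's own sum, 39.9 kcal/mol, misses its barrier at ωB97M-V/def2-TZVP by 0.4 kcal/mol: within the allowance.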